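`O=c1o[cH:7][cH:9][cH:5][cH:2]1.C[C:3](c1ccc(F)cc1)=[CH2:1]`

Bonds to make: C2-C3 and C7-C1, read from the drawing `O=c1o[cH:7][cH:9][cH:5][cH:2]1.C[C:3](c1ccc(F)cc1)=[CH2:1]>>C[C@@:3]1(c2ccc(F)cc2)[C@H:2]2C(=O)O[C@H:7]([CH:9]=[CH:5]2)[CH2:1]1`. As drawn, from left to right, this step is a Diels-Alder reaction of a 2-pyrone with an alkene.

Both new bonds join carbon to carbon, and the drawing breaks no bond outright. Left side, the pyrone `O=c1[cH:2][cH:5][cH:9][cH:7]o1`: a six-membered ring of five carbons and one oxygen. A carbonyl carbon stands in the ring between that oxygen and C2. Its other four ring carbons run C2, C5, C9, C7 along the ring. The other molecule, `[CH2:1]=[C:3](C)c1ccc(F)cc1`, has its double bond between C3 and C1.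

Now the reacting atoms. C2 carries one hydrogen and is bonded to the carbonyl carbon. C7 carries one hydrogen and is bonded to the ring oxygen. C3 carries a methyl group and a para-fluorophenyl group. C1 is a methylene end with two hydrogens.

Right side, one molecule: `C[C@:3]1(c2ccc(F)cc2)[CH2:1][C@H:7]2[CH:9]=[CH:5][C@@H:2]1C(=O)O2`. C3-C1 drops to a single bond. C2-C5 and C9-C7 each drop to a single bond as well, and C5-C9 rises to a double bond. The product is a bridged bicycle with C2 and C7 as its bridgeheads. Three bridges of two atoms each link them: C5 with C9, C3 with C1, and the carbonyl carbon with the ring oxygen. C3 now has four carbon neighbours. The product is drawn with a defined configuration at C2, C3 and C7.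

Both levels are run on one set of geometries, from B3LYP-D3(BJ)/def2-SVP; by reaction energy is meant the difference between the separate, relaxed molecules of the two sides; all energies are electronic energies in the gas phase. This step's reaction energy reads -20.9 kcal/mol at B3LYP-D3(BJ)/def2-SVP and -27.0 kcal/mol at ωB97M-V/def2-TZVP; that is a shift of -6.1 kcal/mol. Within the class, over 317 counted steps, the median shift is -5.2 kcal/mol, with eight of ten between -6.4 kcal/mol and -4.2 kcal/mol; this step is among those counted and lies inside that span. With a further step of this class in hand, take 5.2 kcal/mol off its reaction energy at B3LYP-D3(BJ)/def2-SVP to estimate the one at ωB97M-V/def2-TZVP, allowing 1.2 kcal/mol, as far as that span reaches from the median; the margin tells how well the one level can stand in for the other in this class, not how accurate either is. For this step the rule yields -20.9 kcal/mol less 5.2 kcal/mol, that is -26.1 kcal/mol; the value computed at ωB97M-V/def2-TZVP is -27.0 kcal/mol, 0.9 kcal/mol away, inside the margin.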